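Start with what can be checked by eye, and grant nothing else yet. At the reactant end of the path sits `C#CC(=O)NC(=O)O`, and the reaction as drawn is `C#[C:9][C:1](=O)[NH:7][C:6](=O)O>>C#[C:9][C:6](=O)O.O=[C:1]=[NH:7]`. The labels need a careful reading. C9 is the inner carbon of the alkyne and carries the carbonyl carbon C1. C1 is bonded to N7, the nitrogen with one hydrogen, and N7 is bonded to C6, the carbon of the carboxylic acid group. C9 and C6 share no bond here. On the other side of the arrow stand `C#CC(=O)O` and `N=C=O`.

What has to change? C6-C9 forms. C1-C9 breaks. N7-C6 breaks. N7-C1 rises to a double bond. That makes one bond gained and two lost among the atoms C9, C1, N7 and C6, and the carboxylic acid group passes from N7 to C9. Everything else stays as drawn: the oxygen on C1 stays on C1, both oxygens of the acid group stay on C6, N7 keeps its hydrogen, and the triple bond appears on both sides. In the calculation, the transition state has the reacting atoms in a ring of four atoms.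

A drawing of the two ends gives no height and no place on the path, and each of these has to be asked for separately. Where along the path does the transition state lie? How high is it? Do the bonds change in one stage or in several? How far has each changing bond come at the saddle point?

Two conventions have to be fixed for any answer. Barriers are counted from the minimum at the reactant end of the path; unless something else is named they are given in electronic energy, in the gas phase, at B3LYP-D3(BJ)/def2-SVP. Likewise, the bond orders are of Wiberg's kind, in the IAO basis and the charges are IAO charges.

The place to look now is the gap between C6 and C9, with the two bonds that have to break beside it. At 25% of the stretch of the path in which the bonds change the electronic energy at B3LYP-D3(BJ)/def2-SVP in the gas phase is 17.0 kcal/mol above the minimum at the reactant end of the path, with C6-C9 at 2.44 Å (bond order 0.02), C1-C9 at 1.47 Å (1.00), N7-C6 at 1.44 Å (0.94).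

Next comes the saddle point, and the question of its place on the path. The transition state lies at 69% of the stretch of the path in which the bonds change, and judged by how far the bond changes have come, the transition state is late. How high does it stand? The climb comes out as a barrier in electronic energy above the minimum at the reactant end of the path at B3LYP-D3(BJ)/def2-SVP in the gas phase that comes to 77.9 kcal/mol. The same saddle point carries a barrier in electronic energy above the minimum at the reactant end of the path at ωB97M-V/def2-TZVP//B3LYP-D3(BJ)/def2-SVP in the gas phase that comes to 78.3 kcal/mol.

Is there a resting place anywhere on the way? Along the path the bonds change in one stage.

That leaves the bonds themselves, taken pair by pair at the saddle point. C6-C9 and C1-C9 are about equally far along at the transition state. For the other pair, at the transition state, C1-C9 is further along than N7-C6. Where on the path does each of the three reach the midpoint of its change? C6-C9 reaches half of its change at 60% of the stretch of the path in which the bonds change; C1-C9 reaches half of its change at 62% of that stretch; N7-C6 reaches half of its change at 70% of that stretch.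

Past the saddle point there is one further place to inspect, with the same three bonds in view. At 97% of the stretch of the path in which the bonds change the electronic energy at B3LYP-D3(BJ)/def2-SVP in the gas phase is 41.8 kcal/mol above the minimum at the reactant end of the path, with C6-C9 at 1.47 Å (bond order 0.98), C1-C9 at 2.50 Å (0.02), N7-C6 at 2.10 Å (0.12). The point at 97% of that stretch is not the path's end: its energy stands 31.2 kcal/mol above the minimum at the product end of the path. The calculation gives a reaction energy of 10.6 kcal/mol in electronic energy between the minima at the two ends of the path at B3LYP-D3(BJ)/def2-SVP in the gas phase.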